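Student: How high is the barrier in this step, and how long are the two forming bonds at the transition state: `c1(c(cc(c(c1)OC[CH:9]=[CH2:2])Cl)F)-n1c(=O)n(C(F)F)c(n1)C.C1CC(CCC1)[C:8]#[N+:1][O-:3]>>C(F)(n1c(C)nn(c1=O)-c1cc(c(Cl)cc1F)OC[C@H:9]1[CH2:2][C:8](C2CCCCC2)=[N:1][O:3]1)F`?

Tutor: Let us begin where a forecaster begins. The forecaster thought that both new bonds should form in a single step with no intermediate. The forecaster was given the drawings, the changing bonds, the method and the questions, and no number. This is a cycloaddition of a nitrile oxide to a terminal alkene.

Read the drawing with me before we go on. In the substrate C2 and C9 are joined by a double bond, with C2 as the terminal methylene and C9 bearing the methylene that links to the aryl ether oxygen. In the cyclohexyl nitrile oxide, C8 carries the cyclohexyl ring and a triple bond to N1, and N1 is bonded to O3, which bears the negative formal charge. On the product side C2-C8 and C9-O3 are new bonds, C2-C9 is a single bond and C8-N1 is a double bond. The product holds a new five-membered ring with one nitrogen and one oxygen in it.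

Now the forecaster's thinking. The forecaster expected the two forming bonds to differ in length at the transition state. It reasoned that C2-C8 should be the shorter because overlap at the terminal methylene should be good. It argued that the substituent on C9 and the oxygen end of the nitrile oxide should both keep C9-O3 the longer bond.

Then the barrier. The forecaster judged the alkene to be essentially unactivated. It reasoned that the allylic oxygen should offer only mild inductive withdrawal. It thought that the aryl ring should be too remote to affect the reacting atoms. It reasoned that an energetic nitrile oxide and a strongly exothermic reaction should help the barrier. It expected dispersion contact between the cyclohexyl group and the aryl substrate to help as well.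

Now for what the calculation gives. The origin of structures and energies is the neural network potential OrbMol v2. The potential aims to copy ωB97M-V with def2-TZVPD. A small network trained on like steps at the potential's target DFT level corrected both geometries and energies. For the energies, barriers are counted from the separated molecules, as gas-phase electronic energy.

Your question on height comes back here: the computed step has a barrier of 11.2 kcal/mol. The blind forecast of 10.0 kcal/mol for the barrier ended up 1.2 kcal/mol too low. The drawn equation as a whole carries an energy change of -49.8 kcal/mol, between the separate, relaxed molecules of the two sides. The path was followed from one initial conformer.

Turn to the transition state itself, where a definition helps: the charges and the Wiberg bond orders come from GFN2-xTB. The forming bonds appear as C2-C8 with a bond order of 0.28 in the transition state and C9-O3 with a bond order of 0.21. Inside the reacting partners, the computed structure has C2-C9 with a bond order of 1.67, C8-N1 with a bond order of 2.10 and N1-O3 with a bond order of 1.37.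

For comparison, the finished ring has a C2-C8 length of 1.51 Å at the product end and C9-O3 measuring 1.44 Å at the path's end. Now your two lengths. Of your two bonds, the carbon-carbon one appears as C2-C8 measuring 2.16 Å in the transition state. The guess of 2.23 Å for C2-C8 lay 0.07 Å too long. The carbon-oxygen one appears as C9-O3 measuring 2.24 Å at the saddle point. The forecast of 2.46 Å for C9-O3 turned out 0.22 Å too long.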